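`O=[c:5]1[o:8][c:4](-c2cccc(Oc3ccccc3)c2)[n:7][s:1]1`

The question is which bonds of the ring in this step are gone, which are new, and what stands on each side of the step. C4 of the reactant carries a phenyl ring with a phenoxy group at its meta position, and C5 carries an exocyclic carbonyl oxygen. The step as drawn is `O=[c:5]1[o:8][c:4](-c2cccc(Oc3ccccc3)c2)[n:7][s:1]1>>O=[C:5]=[O:8].c1ccc(Oc2cccc([C:4]#[N+:7][S-:1])c2)cc1`.

The step drawn here, read from left to right, is a loss of carbon dioxide from a 1,3,4-oxathiazol-2-one to a nitrile sulfide.

The reactant is a single molecule, a five-membered heterocycle with one sulfur, one nitrogen, one oxygen and two carbons in the ring. Its ring atoms run S1, C5, O8, C4, N7 and back to S1, and none of them bears a formal charge. The product side holds two molecules. One is carbon dioxide, `O=[C:5]=[O:8]`, in which C5 is doubly bonded to O8 and to the oxygen that was the carbonyl oxygen. The other is `[S-:1][N+:7]#[C:4]c1cccc(Oc2ccccc2)c1`, an open chain of C4, N7 and S1 with the aryl group on C4. There, C4-N7 is drawn as a triple bond, N7 bears a formal positive charge and S1 a formal negative charge. Two bonds break: C4-O8 and S1-C5. No bond on the product side joins two atoms that were unbonded in the reactant. On the product side, C4 has N7 and the aryl carbon as its neighbours, and S1 is a terminal atom bound to N7 alone.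

Both levels are run on one set of geometries, from B3LYP-D3(BJ)/def2-SVP; the energies are electronic, in the gas phase; by reaction energy is meant the difference between the separate, relaxed molecules of the two sides. This step's reaction energy reads 9.8 kcal/mol at B3LYP/def2-SVP and 14.7 kcal/mol at B3LYP-D3(BJ)/def2-SVP; that is a shift of +4.9 kcal/mol. For this class (261 counted steps), the shift has a median of +4.8 kcal/mol, eight of ten from +4.5 kcal/mol to +5.3 kcal/mol; this step is among those counted and lies inside that span. With a further step of this class in hand, the class's rule gives its reaction energy at B3LYP-D3(BJ)/def2-SVP as the one at B3LYP/def2-SVP plus 4.8 kcal/mol, give or take 0.5 kcal/mol (how far the span above reaches from its median); the margin is on the shift between the two levels alone, not on how accurate either level is. On this step: 9.8 kcal/mol plus 4.8 kcal/mol gives 14.6 kcal/mol, where B3LYP-D3(BJ)/def2-SVP gives 14.7 kcal/mol, 0.1 kcal/mol away, inside the margin.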